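Question: for the addition of `C[CH:4]=[O:6]` to `[CH2:2]=[C:5](C)[C:3](=[CH2:8])F`, what barrier do the several levels of theory give for one and the same saddle point?

At the saddle point the reacting atoms C2, C5, C3, C8, O6 and C4 form a ring of six, and its shape is endo. The labelled equation is `C[C:5](=[CH2:2])[C:3](F)=[CH2:8].C[CH:4]=[O:6]>>C[C:5]1=[C:3](F)[CH2:8][O:6][C@H:4](C)[CH2:2]1`. In the diene `C[C:5](=[CH2:2])[C:3](F)=[CH2:8]`, C5 carries a methyl group and C3 a fluorine; C2 and C8 are the two methylene ends. In the aldehyde `C[CH:4]=[O:6]`, C4 carries a methyl group and is doubly bonded to O6. Two bonds form: C2-C4 is a new bond between carbons, and C8-O6 is a new bond between carbon and oxygen. C2-C5, C3-C8 and C4-O6 each drop to a single bond, while C5-C3 rises to a double bond. The product `CC1=C(F)CO[C@H](C)C1` keeps the fluorine and the methyl group on that new double bond.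

The saddle point and the minima on both sides were optimised at B3LYP-D3(BJ)/def2-SVP in the gas phase; every other level enters as a single point on those geometries. What is open? How high is the barrier at the geometry's own level, what does each of the other levels give, and by how much does each differ from the starting value?

A convention comes before any energy: unless something else is named, an energy here is an electronic energy at B3LYP-D3(BJ)/def2-SVP in the gas phase, and a barrier is counted from the separated molecules.

The answer to the barrier question covers the levels by name: on the geometries optimised at B3LYP-D3(BJ)/def2-SVP, the saddle point's and those of the minima on both sides, the barrier in electronic energy above the separated molecules in the gas phase comes to 23.1 kcal/mol at B3LYP-D3(BJ)/def2-SVP, 29.2 kcal/mol at B3LYP/6-31G(d), 27.6 kcal/mol at M06-2X/6-311+G(d,p), 23.5 kcal/mol at PBE0-D3(BJ)/def2-TZVP and 28.0 kcal/mol at ωB97X-D/6-311+G(d,p).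

The reaction energies come next. At the geometry's own level the step has a reaction energy in electronic energy between the separate, relaxed molecules of the two sides at B3LYP-D3(BJ)/def2-SVP in the gas phase that comes to -26.3 kcal/mol. The same functional name with the other basis set yields a reaction energy in electronic energy between the separate, relaxed molecules of the two sides at B3LYP/6-31G(d)//B3LYP-D3(BJ)/def2-SVP in the gas phase that comes to -21.3 kcal/mol. Then comes a reaction energy in electronic energy between the separate, relaxed molecules of the two sides at M06-2X/6-311+G(d,p)//B3LYP-D3(BJ)/def2-SVP in the gas phase that comes to -27.4 kcal/mol. The fourth level returns a reaction energy in electronic energy between the separate, relaxed molecules of the two sides at PBE0-D3(BJ)/def2-TZVP//B3LYP-D3(BJ)/def2-SVP in the gas phase that comes to -29.8 kcal/mol. The fifth has a reaction energy in electronic energy between the separate, relaxed molecules of the two sides at ωB97X-D/6-311+G(d,p)//B3LYP-D3(BJ)/def2-SVP in the gas phase that comes to -26.1 kcal/mol.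

Now the shifts of the barrier against the geometry's own level, in the same sequence of levels. In electronic energy in the gas phase, the change from B3LYP-D3(BJ)/def2-SVP to B3LYP/6-31G(d)//B3LYP-D3(BJ)/def2-SVP raises the barrier, counted from the separated molecules, by 6.2 kcal/mol. In electronic energy in the gas phase, the change from B3LYP-D3(BJ)/def2-SVP to M06-2X/6-311+G(d,p)//B3LYP-D3(BJ)/def2-SVP raises the barrier, counted from the separated molecules, by 4.6 kcal/mol. In electronic energy in the gas phase, the change from B3LYP-D3(BJ)/def2-SVP to PBE0-D3(BJ)/def2-TZVP//B3LYP-D3(BJ)/def2-SVP moves the barrier, counted from the separated molecules, by 0.4 kcal/mol, which counts as about the same. In electronic energy in the gas phase, the change from B3LYP-D3(BJ)/def2-SVP to ωB97X-D/6-311+G(d,p)//B3LYP-D3(BJ)/def2-SVP raises the barrier, counted from the separated molecules, by 4.9 kcal/mol.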